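In `CC(C)C/[CH:5]=[CH:4]/[CH2:2][SiH2:3]C>>CC(C)C[C@H:5]([SiH2:3]C)[CH:4]=[CH2:2]`, silicon atom Si3 carries one methyl group and two hydrogens, and its fourth bond goes to the methylene carbon C2. C2 is attached to C4, and C4 and C5 are the two carbons of a double bond drawn (E), each with one hydrogen. C5 bears an isobutyl group, joined through its methylene end, and the branching carbon of that group holds two methyl groups. C4 has no substituent beyond C2, C5 and its hydrogen. The silyl group moves from one end of this three-carbon chain to the other: Si3-C5 forms and Si3-C2 breaks. In the same step, C4-C5 drops to a single bond and C2-C4 rises to a double bond. In the product, C5 is a stereocentre drawn with a defined configuration, bearing Si3, the isobutyl group, one hydrogen and C4. C4 and C2 now make up a vinyl group, with C2 as its methylene end.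

For this reaction's class there is a card (a summary in numbers, counted over reactions of one class), made from 51 reactions that we computed ourselves; as drawn, each is a 1,3-silyl shift of an allylsilane; these reactions all start from an allylsilane with an (E) group at position 3 and one methyl group and two hydrogens on silicon. The level is ωB97M-V/def2-TZVP//B3LYP-D3(BJ)/def2-SVP in the gas phase, the energies are electronic, and a barrier counts from the minimum at the reactant end of the path. Eight of ten barriers of the card lie between 43.3 kcal/mol and 50.6 kcal/mol; the median is 47.5 kcal/mol. As an estimate for a member left out, the median of the others has a mean absolute error of 2.5 kcal/mol; for 53% of the members it lies within two kcal/mol. The other members' median gives this reaction 47.5 kcal/mol. Computed for this reaction itself, the barrier is 47.3 kcal/mol. This barrier lies inside the span in which eight of ten of the card's barriers lie. The estimate stands 0.2 kcal/mol too high, which is smaller than the 2.5 kcal/mol that the card errs by on the mean. At the saddle point, Si3-C5 measures 2.32 Å to 2.39 Å in eight of ten of the card's reactions, 2.36 Å by the card's estimate and 2.32 Å in the calculation; Si3-C2 measures 2.34 Å to 2.46 Å in eight of ten of the card's reactions, 2.42 Å by the card's estimate and 2.34 Å in the calculation.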